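Study notes, ring closure on a spiro amine. The forecaster could see the drawn structures and the bonds marked to change, and it could see no number from the calculation. Here is the step as drawn: `c1c2c([C@@]3(C(=O)N2)C[C@H](c2ccccc2)[N:7](CCC[CH2:8][Br:1])C3)ccc1>>c1ccc(cc1)[C@H]1C[C@@]2(C[N+:7]31CCC[CH2:8]3)c1c(cccc1)NC2=O.[Br-:1]`. The change drawn is a displacement of bromide by an amine of the same chain, which closes a ring. N7 is a ring nitrogen carrying a four-carbon chain, and C8 at the end of that chain bears Br1. N7-C8 forms and C8-Br1 breaks. The product has a new five-membered ring and a formal positive charge on nitrogen, and a bromide ion stands beside it.

Now the forecast, from the structures alone. The forecaster reasoned that a neutral molecule would have to become a separated pair of charges. It thought only the pull of the growing positive centre and weak contacts would help the departing bromide. The forecaster expected the short chain to bend the attack away from a straight line, and that bend should add a small cost. It judged that a basic nitrogen and a primary C8 would favour attack. The phenyl-bearing carbon next to N7 should make the attack a little harder. On the lengths, the forecaster reasoned that C8-Br1 would have to stretch a good deal before the ion pair gained enough attraction. It expected N7-C8 to be fairly short at the saddle point, though well above a finished bond.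

Now the numbers. The origin of both geometries and energies is the neural network potential OrbMol v2. For the energies, values are gas-phase electronic energy, counted from the minimum on the reactant side, unless said otherwise. The climb to the transition state comes out as a barrier of 24.8 kcal/mol. The blind forecast of 24.0 kcal/mol for the barrier came out 0.8 kcal/mol too low. The step as a whole comes to a -7.8 kcal/mol reaction energy, between the two end minima, with the products together as an ion pair. The barrier is that of a single initial conformer.

Next, the two changing bonds. The bond orders are of Wiberg's kind, by GFN2-xTB. The calculation assigns a bond order of 0.33 for N7-C8 at the saddle and a bond order of 0.55 for C8-Br1. On the bromine side, the optimised structures give C8-Br1 at 1.95 Å at the reactant end of the path and C8-Br1 measuring 2.49 Å at the saddle. The forecast of 2.58 Å for C8-Br1 turned out 0.09 Å too long. On the nitrogen side, the computed structures give N7-C8 at 1.52 Å at the end of the path and N7-C8 measuring 2.02 Å in the transition structure. The forecast of 2.05 Å for N7-C8 ended up 0.03 Å too long. The potential was built to copy ωB97M-V/def2-TZVPD.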